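On both sides of this step every bond stays in place, the stereocentre of the fused ring keeps its sense, and the same drawing serves for start and end: `O=S1([O:6][c:1]2c([C@@H](c3ccc(Br)c(C)c3)C1)c([n:8][n:2]2-[c:7]1[c:4](ccc[cH:5]1)[F:3])-c1ccc(OC)cc1)=O`. The core is a pyrazole ring whose atoms N2 and N8 are bonded to each other. Its carbon beside N8 carries a methoxyphenyl group, and C1, the carbon beside N2, bears O6. That oxygen belongs to a fused sultone ring, which also holds a sulfonyl group, a methylene and a methine carrying a bromomethylphenyl group.

The origin of both energies and geometries is a neural network potential named OrbMol v2. The moving part is the bond N2-C7, which joins the pyrazole to a fluorophenyl ring. The motion is a biaryl-type turn through the plane. Next to the axis, C4 bears a fluorine, C5 bears a hydrogen, C1 belongs to a fused ring and N8 is bare. The methoxyphenyl and bromomethylphenyl groups lie away from this axis, on the far edge of the bicyclic core.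

The drawing leaves several matters open. Which flanking atoms meet when the rings share a plane, and how tight do those contacts become? Does the axis bond change its length, and does the angle at N2 open on the way up? How much energy does the passage cost, and where does the finish lie against the start?

The geometry comes first. In the flat form C1 lines up with C5, and N8 with C4. The angle between the two ring planes moves from about 55° through 1° at the top to about 55°. The dihedral angle C1-N2-C7-C4 measures -179° at the top. At the top, where C1 meets C5, O6···H5 is down to 2.16 Å. At the top, where N8 meets C4, N8···F3 is down to 2.60 Å. The angle C1-N2-C7 passes from 128° through 130° at the top to 128°. N2-C7 is 1.42 Å at all three points.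

The energies follow. Gas-phase electronic energy is meant, counted from the starting form. The path from the outset to the finish crosses a saddle point 5.1 kcal/mol above the start. The path was traced from one initial conformer. The step ends 1.1 kcal/mol above its start, which leaves a barrier of 4.0 kcal/mol for the way back.

These figures rest on a single trained model. The potential mimics ωB97M-V with def2-TZVPD. The fluorine and the hydrogen each took one partner on this route, and the opposite pairing stands apart. Only this passage was computed, not the one that brings C1 past C4.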